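Note to self: read the drawing slowly and leave the numbers for later. Start with the groups around the reacting atoms in `C[C:5](=[CH:8][CH-:3][N+:10](c1cccc(Cl)c1)=[CH2:9])[CH3:6]>>C[C:5](/[CH:8]=[CH:3]\[N:10](c1cccc(Cl)c1)[CH3:9])=[CH2:6]`. On the left, N10 carries the formal positive charge and has three neighbours: a chlorophenyl ring, the methylene carbon C9 and C3. C3 carries the formal negative charge and is joined to C8. C8 is double bonded to C5, and C5 carries two methyl groups, one of which is C6, the carbon that holds H6. On the right, the formal charges are gone, C9 is a methyl group on N10, and the chlorophenyl ring is still on N10. The other methyl group on C5 is also unchanged in the drawing.

The step drawn here, read from left to right, is a [1,6] shift of hydrogen from a methyl group, cis to the dipole on the far carbon of the vinyl group, to the methylene end of a vinyl azomethine ylide, giving an N-methyl-1-aminodiene.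

Counting along the chain from C6 gives C5, C8, C3, N10 and C9, so six atoms with both ends included. H6 goes from one end of that chain to the other: H6-C6 breaks and H6-C9 forms. In the drawing, C6-C5 rises to a double bond and C8-C3 rises to a double bond, while C5-C8 drops to a single bond and N10-C9 drops to a single bond. Two things to pin down below are where the transition state lies on the path and how high it stands.

Conventions for these notes: the level is B3LYP-D3(BJ)/def2-SVP in the gas phase, the energies are given in electronic energy and a barrier is counted from the minimum at the reactant end of the path, unless something else is named. Also, the charges are IAO charges and the bond orders are of Wiberg's kind, in the IAO basis.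

The atoms to watch are H6, C6 and C9. The point at 4% of the stretch of the path in which the bonds change has an electronic energy at B3LYP-D3(BJ)/def2-SVP in the gas phase of 1.0 kcal/mol above the minimum at the reactant end of the path, with 1.93 Å for H6-C9 (bond order 0.11), 1.13 Å for H6-C6 (0.84).

Where does the transition state lie? The transition state comes at 35% of the stretch of the path in which the bonds change.

How high is the climb to it? The calculation gives a 2.7 kcal/mol barrier above the minimum at the reactant end of the path, in electronic energy at B3LYP-D3(BJ)/def2-SVP in the gas phase. Right beside it stands a 5.5 kcal/mol barrier above the minimum at the reactant end of the path, in electronic energy at ωB97M-V/def2-TZVP//B3LYP-D3(BJ)/def2-SVP in the gas phase.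

Is this transition state early or late? Early or late is judged here by the bond orders: on average the two forming and breaking bonds have come 30% of their way at the transition state (early under 40%, late over 60%), which makes it early; the place on the way, in per cent of the stretch, is a second measure. Along the path the bonds change in one stage.

Past the transition state, back to the same three atoms, H6, C6 and C9. The point at 94% of the stretch of the path in which the bonds change has an electronic energy at B3LYP-D3(BJ)/def2-SVP in the gas phase of 19.9 kcal/mol below the minimum at the reactant end of the path, with 1.10 Å for H6-C9 (bond order 0.89), 1.99 Å for H6-C6 (0.05).

The path goes on beyond the point at 94% of that stretch: the energy there is still 6.9 kcal/mol above the minimum at the product end of the path. For the step as a whole, the calculation puts a reaction energy that comes to -26.8 kcal/mol between the minima at the two ends of the path, in electronic energy at B3LYP-D3(BJ)/def2-SVP in the gas phase.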